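Start with the hydrogen member as drawn, `N/[N:6]=[C:8](\N)[C:5](=[O:9])[NH2:7]`. The carbonyl carbon C5 carries the oxygen O9, the amide nitrogen N7 and the neighbouring carbon C8. C8 in turn bears an amino group and a double bond to N6, and N6 carries an amino group of its own. In the reaction `N/[N:6]=[C:8](\N)[C:5](=[O:9])[NH2:7]>>N[N:6]([C:8](N)=[C:5]=[O:9])[NH2:7]` the bond C5-N7 breaks and the bond N7-N6 forms. N7 leaves the carbonyl carbon and ends up on the hydrazone nitrogen, while C8, C5 and O9 are left as a ketene. At the transition state the reacting atoms form a ring of four atoms.

The amino member, `N/[N:6]=[C:8](\N)[C:5](=[O:9])[NH:7]N`, has the same skeleton and goes through the same shift, `N/[N:6]=[C:8](\N)[C:5](=[O:9])[NH:7]N>>N[N:6]([C:8](N)=[C:5]=[O:9])[NH:7]N`. The one change is on N7, where an amino group replaces one hydrogen. The varied group therefore sits directly on the migrating atom, the one that gives up one bond and takes on another.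

What would one make of that from the structures alone? The forecaster reasoned that the lone pairs on N7 and on its amino nitrogen would repel each other, and that this should make the N7 lone pair a better donor toward N6. It reasoned that the same repulsion would weaken the amide-type conjugation of N7 with C5, so that the old bond should let go more readily. The forecaster thought that the chain of bonded nitrogens on the product side could count against this, but it expected the effects at the migrating atom to outweigh that penalty. The forecaster expected the amino member to have the lower barrier.

For the energies, what follows is electronic energy at ωB97M-V/def2-TZVP on geometries from B3LYP-D3(BJ)/def2-SVP in the gas phase wherever nothing else is named, with each barrier counted from the minimum at the reactant end of the path. On the order of the two members, the blind forecast that the amino member would have the lower barrier holds: the barrier in electronic energy above the minimum at the reactant end of the path at ωB97M-V/def2-TZVP//B3LYP-D3(BJ)/def2-SVP in the gas phase for the amino member, 85.2 kcal/mol, is lower than that for the hydrogen member, 91.8 kcal/mol. The size of the difference is a separate matter: the blind forecast of 3.0 kcal/mol for the gap by which the amino member would lie below the other, both barriers taken in electronic energy above the minimum at the reactant end of the path at ωB97M-V/def2-TZVP//B3LYP-D3(BJ)/def2-SVP in the gas phase, came out 3.6 kcal/mol too small. In the calculation, the barrier in electronic energy above the minimum at the reactant end of the path at ωB97M-V/def2-TZVP//B3LYP-D3(BJ)/def2-SVP in the gas phase of the amino member lies 6.6 kcal/mol below that of the hydrogen member.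

Now to the two transition states; by bond order is meant the Wiberg bond order in the IAO basis, by charge the IAO charge, at B3LYP-D3(BJ)/def2-SVP. As to where each saddle point lies on its path, the transition state is central in both members. Several descriptors come next, and the two members are about the same in the mean share of their change in bond order that the two forming and breaking bonds have made, the charge on C5 and the synchronicity, all at the transition state. The changed group stands on N7, and there the charge on N7 at the transition state of the hydrogen member, -0.32 e, is more negative than that at the transition state of the amino member, -0.07 e. The step ends in different places too: the reaction energy in electronic energy between the minima at the two ends of the path at ωB97M-V/def2-TZVP//B3LYP-D3(BJ)/def2-SVP in the gas phase for the amino member, 69.1 kcal/mol, is lower than that for the hydrogen member, 74.0 kcal/mol. That leaves N6, the atom that receives the migrating nitrogen. How does the charge on N6 go with the barrier in this pair?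

In this pair the lower barrier in electronic energy above the minimum at the reactant end of the path at ωB97M-V/def2-TZVP//B3LYP-D3(BJ)/def2-SVP in the gas phase goes with the more negative charge on N6 at the transition state.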